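A: How do I think through this azide and alkyne step from the drawing?

B: Start with this: at the saddle point, how close are the atoms that must bond, and how high does the barrier lie? Here is the reaction as drawn: `c12ncn([C@H]3O[C@@H]([C@H]([C@H]3O)O)C[C:3]#[CH:8])c1ncnc2N.[N-:4]=[N+:6]=[N:1]C1CCCCC1>>c1nc2c(c(N)n1)ncn2[C@@H]1[C@H](O)[C@@H]([C@@H](C[c:3]2[cH:8][n:1]([n:6][n:4]2)C2CCCCC2)O1)O`. In kind, the step is a cycloaddition of an azide to a terminal alkyne that gives the 1,4-triazole.

Read the drawing atom by atom. In the substrate, C3 and C8 share the triple bond. C8 carries a hydrogen, and C3 carries a methylene group tied to the ring carbon next to the ring oxygen. In the cyclohexyl azide, N1 bears the cyclohexyl ring, N6 is the central atom of the chain, and N4 is its terminal atom with nothing else on it. In the product, C8 is bonded to N1 and C3 is bonded to N4. C8-N1 forms and C3-N4 forms. The product carries a new five-membered ring.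

Now the open questions. Which stands closer at the transition state, C8-N1 or C3-N4? What has happened inside each partner there? Behind the energies and geometries stands OrbMol v2, a neural network potential. The potential was built to copy ωB97M-V with def2-TZVPD. Geometries and energies both carry a correction from a small network taught on related steps at the potential's target DFT level.

Take the distances. C8-N1 at the saddle, 2.13 Å, and C3-N4, 2.12 Å, are about the same. The product has C8-N1 at 1.35 Å at the path's product end and a C3-N4 distance of 1.36 Å at the product end.

Distances give one measure, and bond orders give a second: bond orders (Wiberg) and charges were taken from GFN2-xTB. For the new bonds, the saddle point has a C8-N1 bond order of 0.27 at the transition state and a C3-N4 bond order of 0.28. And inside the partners? The substrate's side shows a C8-C3 bond order of 2.57. The azide chain shows an N1-N6 bond order of 1.48 and an N6-N4 bond order of 2.06.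

Now the energy question, how high the barrier stands. Values are gas-phase electronic energy, counted from the complex of the two partners. This step has an activation barrier of 26.0 kcal/mol. And the energy of the whole step? The calculation places it at an energy change of -67.5 kcal/mol, between the minima at either end. A single arrangement and conformer of the partners was followed, and a lower one may exist.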